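Notes to self on the chlorodiene plus fluoroquinone step. On seeing the structures, the forecaster thought of one ring closure in which the four-carbon chain would add across the fluorinated double bond through one transition state.

Bookkeeping before the reasoning: partner A is `[CH2:3]=[CH:2]/[CH:6]=[CH:9]/Cl`, which bears C2, C3, C6 and C9, and partner B is `O=C1C=CC(=O)[C:5](F)=[CH:7]1`, which bears C5 and C7. The labelled reaction is `Cl/[CH:9]=[CH:6]/[CH:2]=[CH2:3].O=C1C=CC(=O)[CH:7]=[C:5]1F>>O=C1C=CC(=O)[C@@H:7]2[CH2:3][CH:2]=[CH:6][C@@H:9](Cl)[C@:5]12F`. As drawn, C3-C7 forms and C9-C5 forms, which closes a new six-membered carbocycle fused to the quinone ring. C2-C6 rises to a double bond, while C3-C2, C6-C9 and C7-C5 each drop to a single bond. Chlorine stands on C9 and fluorine on C5; C3 is a plain methylene end and C7 carries one hydrogen. The path treated is the exo one.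

Now the reasoning from structures alone. The forecaster argued that the two carbonyl groups would pull electron density out of the alkene and that the fluorine on C5 would push the electrophilic character over to C7. It reasoned that the chlorine on C9 would feed density toward the other end of the chain, so that C3 should carry the nucleophilic character. The forecaster concluded that the contact of C3 with C7 should be the tighter one at the transition state. The contact of C9 with C5 was expected to stay much more open, since it would join two substituted carbons and make a quaternary centre. For the energy, the forecaster judged the quinone to be an activated partner and the diene a mild donor, so that the barrier should come out in a middling range. It reasoned that one bond would scarcely have started and that the reaction should release energy overall, so that the transition state should look like the reactants, that is, early.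

On to the calculation, geometry to begin with. The six reacting atoms form a ring at the saddle point, and the path runs in one stage. The optimised saddle point has C3-C7 measuring 2.09 Å at the transition state. The forecast of 2.08 Å for C3-C7 was 0.01 Å too short, which counts as a hit. The other new bond appears there with C9-C5 measuring 2.41 Å. On that distance, the forecast of 2.75 Å for C9-C5 was 0.34 Å too long.

Next question: how far along are the bonds? A convention to keep in mind: charges are IAO charges and bond orders are Wiberg bond orders in the IAO basis, at B3LYP-D3(BJ)/def2-SVP. By that count, C3-C7 has made 45% of its change in bond order at the transition state, and C9-C5 has made 27% of its change in bond order. Over the pair, the two forming bonds have made 36% of their change in bond order on average. As to where the saddle point lies on the path, the blind forecast that the transition state would be early holds: this is an early transition state. Electron flow between the fragments is also worth noting: partner A has given up 0.15 e of charge at the transition state.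

Finally the energy. The convention for it: barriers are counted from the separated molecules; unless something else is named they are given in electronic energy, in the gas phase, at ωB97M-V/def2-TZVP//B3LYP-D3(BJ)/def2-SVP. For the overall change the calculation gives a reaction energy of -43.7 kcal/mol in electronic energy between the separate, relaxed molecules of the two sides at ωB97M-V/def2-TZVP//B3LYP-D3(BJ)/def2-SVP in the gas phase. The height of the saddle point comes out as an 18.6 kcal/mol barrier in electronic energy above the separated molecules at ωB97M-V/def2-TZVP//B3LYP-D3(BJ)/def2-SVP in the gas phase. The blind forecast of 17.0 kcal/mol for the barrier in electronic energy above the separated molecules at ωB97M-V/def2-TZVP//B3LYP-D3(BJ)/def2-SVP in the gas phase was 1.6 kcal/mol too low, which counts as a hit.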